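The question is this: for `Cl[C:1]#[N+:8][N-:2]c1ccccc1.C[CH:9]=[CH2:6]>>C[C@H:9]1[C:1](Cl)=[N:8][N:2](c2ccccc2)[CH2:6]1`, which bonds have to change, how high is the barrier at the saddle point of this step, and how far does that figure differ between settings?

C1-C9 forms and N2-C6 forms, both in the same step, and C9-C6 drops to a single bond. No bond breaks: every atom of both reactants stands in the product, so the product is a plain adduct and nothing leaves. N8-N2 is drawn as a single bond on both sides of the arrow.

Now the structures themselves. The reactant that bears the chlorine has a chain of three reacting atoms, C1, N8 and N2. C1 carries the chlorine and is triple-bonded to N8, which bears a formal plus charge. N2 bears a formal minus charge and carries the phenyl group. The two ends of this chain, C1 and N2, are the atoms that take up the new bonds. The other reactant is propene: C9 carries the methyl group and one hydrogen, and C6 is the methylene end. C1 joins the methyl-bearing C9, and N2 joins the methylene end C6.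

Counting round the drawn product gives C1, N8, N2, C6, C9 and back to C1, a five-membered ring. The triple bond of the chain stands as a double bond in that ring, and N8 and N2 bear no formal charge there. No hydrogen moves: C6 keeps its two and C9 keeps its one. C9 is a stereocentre in the product as drawn, with the methyl group, a hydrogen, C1 and C6 around it.

Each number in a solvent rests on single points at the gas-phase geometries, in electronic energy at B3LYP-D3(BJ)/def2-SVP, and is set against the gas phase; the barrier is counted from the complex of the two partners; up to 0.5 kcal/mol counts as about the same. For the step from the two partners to the ring, the calculation gives a barrier of 5.1 kcal/mol in the gas phase. The chlorine stays on C1 and the phenyl group stays on N2 from reactant to product as drawn. In the conductor-like model acetonitrile raises the barrier by 0.9 kcal/mol and toluene raises it by 0.5 kcal/mol: the second counts as about the same as in the gas phase. The methyl group stays on C9 in the drawn product. In SMD acetonitrile raises the barrier by 0.3 kcal/mol and toluene lowers it by 0.5 kcal/mol: both count as about the same as in the gas phase. The two continuum models part most for toluene: SMD gives a barrier 1.0 kcal/mol lower than the conductor-like model. Charges are IAO charges. The labelled atoms are C1, N8 and N2 of the chain and C9 and C6 of propene, and at them C1-C9 and N2-C6 form while C9-C6 drops to a single bond. Signs aside, the labelled atoms bear 0.16 e less charge at the transition state than at the reactant end of the path. In every 100 steps computed alike whose labelled atoms bear over 0.10 e less charge, signs aside, at the transition state, acetonitrile in the conductor-like model lowers the barrier in 31, raises it in 33 and leaves it about the same in 36: this step belongs to the 33 with the higher barrier; in SMD acetonitrile leaves this step's barrier about the same.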